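The bonds to make and break can be read off the drawn reaction, `Clc1cccc(/[CH:2]=[CH:8]/[CH2:1][O:9][CH:5]=[CH2:3])c1>>Clc1cccc([C@@H:2]([CH2:3][CH:5]=[O:9])[CH:8]=[CH2:1])c1`: C3-C2 forms and O9-C1 breaks. The step drawn here, read from left to right, is a Claisen-type [3,3]-sigmatropic rearrangement of an allyl vinyl or allyl aryl ether, sulfide or amine.

The starting material, `[CH2:3]=[CH:5][O:9][CH2:1]/[CH:8]=[CH:2]/c1cccc(Cl)c1`, is an ether, and O9 links its two arms. One arm is a vinyl unit: O9 sits on C5, which carries one hydrogen and is double-bonded to C3, a methylene end. The other arm is an allyl unit: O9 sits on C1, a methylene carbon, and C1 is bonded to C8, which is double-bonded to C2. That double bond is drawn trans. C2 carries one hydrogen and a benzene ring, and the ring has a chlorine atom meta to the point of attachment. C2 is the one reacting atom with a substituent other than hydrogen. The chlorine sits on the ring, away from the six atoms of the chain.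

Now walk along the chain. C3-C2 forms, joining the methylene end of the vinyl unit to the carbon that bears the aromatic ring. O9-C1 breaks, which takes the oxygen off the allyl unit. The remaining bonds of the chain change order. C5-O9 rises to a double bond, so the ether oxygen ends up as the oxygen of an aldehyde. C3-C5 drops to a single bond. On the allyl side, C1-C8 rises to a double bond and C8-C2 drops to a single bond. No hydrogen moves: C1 and C3 are methylene carbons on both sides of the arrow, and C5, C8 and C2 each keep their one hydrogen.

The product, `[CH2:1]=[CH:8][C@H:2]([CH2:3][CH:5]=[O:9])c1cccc(Cl)c1`, is an open-chain aldehyde. Its C2 is a stereocentre that bears a hydrogen, the chlorinated ring, a vinyl group made of C8 and C1, and the C3 methylene leading to the aldehyde carbon C5. At the saddle point the reacting atoms form a ring of six atoms, in a boat shape.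

A bond's progress is the share made of its change in Wiberg bond order from end to end of the path; the energies, electronic, in the gas phase, at B3LYP-D3(BJ)/def2-SVP, count from the minimum at the reactant end of the path. 30.6 kcal/mol up to the saddle point, -11.3 kcal/mol from end to end of the path. The saddle point in numbers: C3-C2 2.46 Å (bond order 0.27) and O9-C1 2.05 Å (bond order 0.33). The 2,117 steps of its class, computed alike, have a median of 44% for how far the two forming and breaking bonds have come at the saddle point, and eight of ten lie between 37% and 54%; here it is 46% on the mean: this step lies inside that span. Cut in two at their median reaction energy, -16.3 kcal/mol, these steps part so: the more downhill half has its saddle points at a median of 41%, the other half at 46%: in this class the bonds have come less far at the saddle points of the more downhill steps; this step is of the less downhill half. Beside two other classes computed alike, from the most downhill on, each with its median reaction energy and the median of how far the bonds have come at its saddle points: a 1,3-dipolar cycloaddition of a sulfine (a thiocarbonyl oxide) to an alkyne, 405 steps: -57.5 kcal/mol, 30%; this step's class, 2,117 steps: -16.3 kcal/mol, 44%; an electrocyclic ring opening of a cyclobutenone to a vinylketene, 632 steps: -1.5 kcal/mol, 59%. Eight of ten or more of the steps of this step's class keep within 10 points of its median; allow for as much on a next step of the class; less far the more downhill that next step is. At the more reliable ωB97M-V/def2-TZVP the median reaction energy for the 1,3-dipolar cycloaddition of a sulfine to an alkyne would be about -50 kcal/mol in place of -57.5 kcal/mol.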